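`c1cc(-c2ccoc2)[n:7][c:2]([N:9]=[N+:3]=[N-:1])c1>>c1cc(-c2ccoc2)[n:7]2[n:1][n:3][n:9][c:2]2c1`

`N#Cc1cccc(-c2ccc[c:2]([N:9]=[N+:3]=[N-:1])[n:7]2)c1>>N#Cc1cccc(-c2ccc[c:2]3[n:9][n:3][n:1][n:7]23)c1`

The two reactions shown share their class: either one, taken from left to right as drawn, is an azide-tetrazole ring closure.

One group is swapped between the two structures, and nothing else: the 3-furyl member carries a furan ring, the 3-cyanophenyl member a benzene ring with a cyano group on it. Note for later: the furan ring is linked through a carbon with one ring carbon between it and the oxygen, and in the benzene ring one ring carbon stands between the linking carbon and the carbon that bears the cyano group.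

Left-hand side of each reaction: a pyridine ring with an azide chain on C2. The ring nitrogen N7 is bonded to C2, and the chain runs N9, N3, N1 outward from C2, with a formal plus on N3 and a formal minus on N1. Right-hand side: a single bicyclic molecule in which N1 is bonded to N7. In both members, N7-N1 is the one new bond, and no bond is gone. The atoms N7, N1, N3, N9 and C2 make up a five-membered tetrazole ring, which shares C2 and N7 with the six-membered ring, and the formal charges of the azide chain are absent.

The group stands on the other ring neighbour of N7, the carbon that is not C2. It sits next to N7, one of the atoms whose bonds change, on the left-hand side and on the right-hand side alike.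

Right-hand side less left-hand side, taken between the reactant and the product, each at its lowest located minimum: that is either member's reaction energy; reactants and products keep the structures optimised at B3LYP-D3(BJ)/def2-SVP, at whichever level their energy is computed; what is compared throughout is the electronic reaction energy in the gas phase; a difference of 1.0 kcal/mol or less is too close to call; above that, the lower reaction energy is the more negative or less positive one.

At B3LYP-D3(BJ)/def2-SVP, 0.0 kcal/mol is computed as the reaction energy of the 3-furyl member, 4.0 kcal/mol as that of the 3-cyanophenyl member, so that the 3-furyl member lies 4.0 kcal/mol lower.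

Taken at B3LYP-D3(BJ)/def2-TZVP, the reaction energy is 0.3 kcal/mol in the 3-furyl member's case and 3.6 kcal/mol in the 3-cyanophenyl member's; the difference comes to 3.3 kcal/mol, and the lower value belongs to the 3-furyl member.

The difference, the 3-cyanophenyl member's reaction energy less the 3-furyl member's, is itself a reaction energy: that of a formal exchange, the 3-cyanophenyl member's reaction run forwards and the 3-furyl member's run backwards.

On going from B3LYP-D3(BJ)/def2-SVP to B3LYP-D3(BJ)/def2-TZVP the reaction energy of the 3-furyl member shifts by +0.3 kcal/mol, the one of the 3-cyanophenyl member by -0.4 kcal/mol; with its sign, the difference is +4.0 kcal/mol before and +3.3 kcal/mol after the change, 0.7 kcal/mol apart.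

From 391 reactions of this class 447 pairs were formed and counted: signs aside, the median is 0.1 kcal/mol for a reaction energy's shift and 0.1 kcal/mol for a difference's change, and 0.3 kcal/mol bounds the change in eight pairs out of ten; for the 162 pairs that can be ranked at B3LYP-D3(BJ)/def2-SVP, the ranking at B3LYP-D3(BJ)/def2-TZVP is the same in 153, reversed in none and too close to call in 9; this pair was itself counted for the class.

For one more pair from the class, the difference at B3LYP-D3(BJ)/def2-SVP is kept as the estimate at B3LYP-D3(BJ)/def2-TZVP, with 0.3 kcal/mol either way covering eight cases out of ten; the lower member stays the lower in 153 of 162 pairs that can be ranked; single reaction energies are shifted no more than differences in this class: 0.1 kcal/mol against 0.1 kcal/mol in the median; the counts compare one setting with the other and give no verdict on either level.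

This pair's own difference changes by 0.7 kcal/mol between the two settings, outside the rule's 0.3 kcal/mol; at B3LYP-D3(BJ)/def2-SVP as at B3LYP-D3(BJ)/def2-TZVP, the lower reaction energy belongs to the 3-furyl member.

How often such an estimate holds was counted on some computed cases of the class; for further cases it may hold less often.

On the same geometries the more reliable ωB97M-V/def2-TZVP gives reaction energies of -4.7 kcal/mol for the 3-furyl member and -2.0 kcal/mol for the 3-cyanophenyl member. In electronic energy the step for the 3-furyl member is therefore downhill, not uphill. Whether the step for the 3-cyanophenyl member is uphill or downhill therefore depends on the level.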